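`COC(OC)/[CH:8]=[CH:5]/[O:7][CH2:2]/[CH:1]=[CH:6]/C`

Start with the bonds, and you have the whole step in front of you. C8-C6 forms and O7-C2 breaks. That is one new carbon-carbon bond and one carbon-oxygen bond given up. Here is the reaction with its labels: `COC(OC)/[CH:8]=[CH:5]/[O:7][CH2:2]/[CH:1]=[CH:6]/C>>COC(OC)[C@@H:8]([C@H:6](C)[CH:1]=[CH2:2])[CH:5]=[O:7]`.

What else has to change? Read the drawn structures. C5-O7 rises to a double bond, and so the product carries an aldehyde. C2-C1 rises to a double bond, which gives the vinyl end. C8-C5 drops to a single bond. C1-C6 drops to a single bond. Follow the labels round: C8, C5, O7, C2, C1, C6. At the saddle point these reacting atoms form a ring of six atoms, and its shape is a chair. The carbon with the two methoxy groups hangs on C8 and takes no part in the bond changes; a methyl group stands on C6.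

Where were the structures found? The saddle point and the minima on both sides were optimised at B3LYP-D3(BJ)/def2-SVP, and every other level here is a single point on those geometries. Before any energy, the convention: energies are given in electronic energy at B3LYP-D3(BJ)/def2-SVP in the gas phase, unless something else is named, and a barrier is counted from the reactant at its lowest located minimum.

Now the questions. What does each of the other levels do to the barrier of this step? Which way does each shift go, and by how much?

Take away the dispersion term and keep the basis set: in electronic energy in the gas phase, the change from B3LYP-D3(BJ)/def2-SVP to B3LYP/def2-SVP//B3LYP-D3(BJ)/def2-SVP raises the barrier, counted from the reactant at its lowest located minimum, by 5.9 kcal/mol. With the other small basis set, in electronic energy in the gas phase, the change from B3LYP-D3(BJ)/def2-SVP to B3LYP/6-31G(d)//B3LYP-D3(BJ)/def2-SVP raises the barrier, counted from the reactant at its lowest located minimum, by 4.5 kcal/mol (this shift includes the effect of dropping the dispersion correction). Next the triple-zeta single point: in electronic energy in the gas phase, the change from B3LYP-D3(BJ)/def2-SVP to B3LYP-D3(BJ)/def2-TZVP//B3LYP-D3(BJ)/def2-SVP moves the barrier, counted from the reactant at its lowest located minimum, by 0.2 kcal/mol, which counts as about the same. And for the remaining level, in electronic energy in the gas phase, the change from B3LYP-D3(BJ)/def2-SVP to M06-2X/6-311+G(d,p)//B3LYP-D3(BJ)/def2-SVP raises the barrier, counted from the reactant at its lowest located minimum, by 6.7 kcal/mol.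

How high is the barrier itself in each case? For the chair saddle point you can now take in the full row of values: on the geometries optimised at B3LYP-D3(BJ)/def2-SVP, the saddle point's and those of the minima on both sides, the barrier in electronic energy above the reactant at its lowest located minimum in the gas phase comes to 25.6 kcal/mol at B3LYP-D3(BJ)/def2-SVP, 30.1 kcal/mol at B3LYP/6-31G(d), 31.5 kcal/mol at B3LYP/def2-SVP, 25.8 kcal/mol at B3LYP-D3(BJ)/def2-TZVP and 32.2 kcal/mol at M06-2X/6-311+G(d,p).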